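The methyl member is drawn as `C/[N+:4]([CH2-:7])=[CH:1]/[C:8](C)=O.C[CH:6]=[CH2:9]>>C[N:4]1[CH2:7][C@@H:6](C)[CH2:9][C@H:1]1[C:8](C)=O`, and the trifluoromethyl member as `CC(=O)/[CH:1]=[N+:4](/C)[CH2-:7].FC(F)(F)[CH:6]=[CH2:9]>>CC(=O)[C@H:1]1[N:4](C)[CH2:7][C@@H:6](C(F)(F)F)[CH2:9]1`. Taken from left to right as drawn, each of the two reactions is a 1,3-dipolar cycloaddition of an azomethine ylide to an alkene. Both members share one left-hand partner, the azomethine ylide `[CH2-:7]/[N+:4](C)=[CH:1]\[C:8](C)=O`: a chain of C7, N4 and C1, in which C7 is a methylene end with a formal negative charge, N4 carries a formal positive charge and a methyl group, and C1 carries an acetyl group through C8 and is double-bonded to N4. The other left-hand partner in each member is a terminal alkene, with the methylene end C9 double-bonded to C6. The right-hand side of each member is a single molecule with a five-membered ring. That ring runs through N4, C7, C6, C9 and C1. Two bonds form, C1-C9 and C7-C6, and none breaks. C9-C6 drops to a single bond. The carbon-nitrogen double bond of the ylide is a single bond on the right-hand side, and the formal charges on N4 and C7 are gone. The one group that is changed stands on C6: a methyl group in the methyl member, a trifluoromethyl group in the trifluoromethyl member. On the left-hand side it sits on the alkene carbon C6, directly on an atom whose bonds change. On the right-hand side it sits on that same atom, now a ring carbon bonded to C7 and C9. What is compared throughout is the electronic reaction energy in the gas phase; right-hand side less left-hand side, taken between the separate, relaxed molecules of the two sides: that is either member's reaction energy; the four numbers rest on the structures optimised at B3LYP-D3(BJ)/def2-SVP; lower means more negative or less positive, and a lower member is named only where the two differ by more than 1.0 kcal/mol. The methyl member's reaction energy at M06-2X/def2-TZVP amounts to -53.1 kcal/mol, the trifluoromethyl member's to -54.7 kcal/mol: the trifluoromethyl member is lower in reaction energy by 1.6 kcal/mol. The methyl member has a reaction energy of -56.9 kcal/mol at ωB97M-V/def2-TZVP, the trifluoromethyl member one of -58.4 kcal/mol; the trifluoromethyl member's reaction energy is the lower of the two, by 1.5 kcal/mol. The difference, the trifluoromethyl member's reaction energy less the methyl member's, is what a formal exchange would cost or give: the trifluoromethyl member's reaction forwards together with the methyl member's backwards. As the level changes, the methyl member's reaction energy shifts by -3.8 kcal/mol, the trifluoromethyl member's by -3.7 kcal/mol; the difference reads -1.6 kcal/mol at M06-2X/def2-TZVP and -1.5 kcal/mol at ωB97M-V/def2-TZVP and so changes by 0.1 kcal/mol. For this class the count runs over 603 pairs, which draw on 487 reactions: a pair's difference changes by a median of 0.3 kcal/mol, against 4.4 kcal/mol for a reaction energy alone, both as sizes; in eight pairs out of ten the change is 0.7 kcal/mol or less; ranking is possible at M06-2X/def2-TZVP for 473 pairs: at ωB97M-V/def2-TZVP the ranking comes out the same in 445, opposite in none, too close to call in 28; the pairs counted for the class include this pair. For a pair of the class that was not counted, carry the difference at M06-2X/def2-TZVP over unchanged; eight times out of ten the difference at ωB97M-V/def2-TZVP lies within 0.7 kcal/mol of that; of the 473 ranked pairs the ranking survives in 445; a difference changes by 0.3 kcal/mol in the median, a reaction energy on its own shifts by 4.4 kcal/mol: at least twice as much; what is measured is the change of level, not the error of either level. This pair's own difference changes by 0.1 kcal/mol between the two settings, within the rule's 0.7 kcal/mol; the ranking is the same both times: the trifluoromethyl member lies lower at M06-2X/def2-TZVP and at ωB97M-V/def2-TZVP.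

How often such an estimate holds was counted on some computed cases of the class; for further cases it may hold less often.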